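`C/[N:5]=[N+:7](\C)[N-:1]C(=O)C(F)F.C[C:8]#[CH:9]>>C[N:5]1[N:7](C)[N:1](C(=O)C(F)F)[CH:9]=[C:8]1C`

`C/[N:5]=[N+:7](\C)[N-:1]C(=O)C(F)F.FC(F)(F)[C:8]#[CH:9]>>C[N:5]1[N:7](C)[N:1](C(=O)C(F)F)[CH:9]=[C:8]1C(F)(F)F`

Each of the two reactions drawn here, read from left to right, is a 1,3-dipolar cycloaddition of an azimine to an alkyne.

The single change between the two: the group on C8. The methyl member has a methyl group there, the trifluoromethyl member a trifluoromethyl group, and every other atom in the two drawings is the same.

The azimine is shared by both members: an open chain of three nitrogens, N5, N7 and N1. N5 carries a methyl group and is double-bonded to N7. N7 carries a second methyl group and the formal plus charge. N1 carries the formal minus charge and bears a difluoroacetyl group through its carbonyl carbon. The other partner is a terminal alkyne, with C8 and C9 joined by a triple bond and the hydrogen on C9. In the methyl member this alkyne is propyne; in the trifluoromethyl member, the carbon attached to C8 holds three fluorines.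

The bond changes are the same in both members. N5-C8 forms and N1-C9 forms, two new bonds that join the ends of the nitrogen chain to the alkyne carbons. N5-N7 drops to a single bond, and C8-C9 drops to a double bond. The varied group stands directly on a reacting atom: C8 is the carbon that gains the bond to N5.

Each product is a neutral ring of five atoms, N5, N7, N1, C9 and C8, with methyl groups on N5 and N7, the difluoroacetyl group on N1 and the hydrogen on C9.

No structure is optimised anew for either level: the geometries are those of B3LYP-D3(BJ)/def2-SVP; the barriers are told in electronic energy, in the gas phase; which barrier is the lower is said only for gaps over 1.0 kcal/mol; for either member a barrier is the height above the separated molecules.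

The barriers at M06-2X/def2-TZVP are 15.3 kcal/mol for the methyl member and 8.7 kcal/mol for the trifluoromethyl member: the trifluoromethyl member has the lower one, by 6.6 kcal/mol.

At ωB97M-V/def2-TZVP the calculation gives 13.9 kcal/mol for the methyl member and 7.3 kcal/mol for the trifluoromethyl member; between the two lies a gap of 6.6 kcal/mol, the trifluoromethyl member being the lower.

The change from M06-2X/def2-TZVP to ωB97M-V/def2-TZVP moves the methyl member's barrier by -1.4 kcal/mol and the trifluoromethyl member's by -1.4 kcal/mol: taken as the trifluoromethyl member's barrier less the methyl member's, the gap is -6.6 kcal/mol before the change and after, no move to the tenth.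

Taking the counted pairs of the class together, 570 pairs of 377 reactions, a barrier's move has a median size of 1.0 kcal/mol, a gap's move one of 0.4 kcal/mol, and eight of ten gaps move by no more than 0.8 kcal/mol; where the gap is called at M06-2X/def2-TZVP, in 402 pairs, the order holds at ωB97M-V/def2-TZVP in 358, turns in none and is too close to call in 44; the count holds this pair too.

As for a further pair of this class, take the gap at M06-2X/def2-TZVP as the estimate of the gap at ωB97M-V/def2-TZVP, usually to within 0.8 kcal/mol; a single barrier is another matter: its median move, 1.0 kcal/mol, is at least twice the gap's, 0.4 kcal/mol; none of these numbers says how accurate either level is.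

The gap of this pair moves by 0.0 kcal/mol, which lies within the 0.8 kcal/mol of eight in ten; and the order stands: the lower barrier is the trifluoromethyl member's at M06-2X/def2-TZVP and at ωB97M-V/def2-TZVP.

How often such an estimate holds was counted on some computed cases of the class; for further cases it may hold less often.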